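In `C[N-:5][N+:1]#[C:2]C(F)(F)F.COC[CH:3]=[CH2:9]>>COC[C@@H:3]1[C:2](C(F)(F)F)=[N:1][N:5](C)[CH2:9]1`, a trifluoromethyl group sits on C2 and a methyl group on N5 of the one reactant, and a methoxymethyl group sits on C3 of the other. As drawn, from left to right, this step is a 1,3-dipolar cycloaddition of a nitrile imine to an alkene.

The nitrile imine, `C[N-:5][N+:1]#[C:2]C(F)(F)F`, is an open chain of three reacting atoms: C2, N1 and N5. As drawn, C2 is joined to N1 by a triple bond, N1 carries a formal positive charge and N5 a formal negative charge. C2 bears no hydrogen, and its one other neighbour is the carbon of the trifluoromethyl group. Beyond N1, N5 bears only the methyl group. The alkene, `COC[CH:3]=[CH2:9]`, supplies the two remaining reacting atoms. C3 is the inner carbon of its double bond, with one hydrogen and the methylene of the methoxymethyl group, and the oxygen of that group stands one carbon away from C3. C9 is the terminal methylene end, with two hydrogens and no substituent.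

Two bonds form in this step: C2-C3 joins the carbon of the nitrile imine to the substituted alkene carbon, and N5-C9 joins the formally negative nitrogen to the methylene end. C2-N1 drops to a double bond and C3-C9 drops to a single bond. N5-N1 is drawn as a single bond on both sides. At the saddle point the reacting atoms form a ring of five atoms.

The product, `COC[C@@H:3]1[C:2](C(F)(F)F)=[N:1][N:5](C)[CH2:9]1`, carries neither formal charge. Its new five-membered ring has the trifluoromethyl group at C2, the methyl group at N5, and at C3 a stereocentre bearing the methoxymethyl group and one hydrogen.

Barriers from the separated molecules, in electronic energy, in the gas phase, on geometries optimised at B3LYP-D3(BJ)/def2-SVP. At B3LYP/def2-SVP this step's barrier is 9.4 kcal/mol, at B3LYP-D3(BJ)/def2-SVP 2.0 kcal/mol: a move by -7.4 kcal/mol. That move has a median of -6.6 kcal/mol in its class (173 steps computed alike) and runs from -7.9 kcal/mol to -5.7 kcal/mol in eight of ten: this step lies inside that span. For a next step of this class computed alike: add the class's median to the barrier at B3LYP/def2-SVP and allow for 1.3 kcal/mol: so near the sum came to the barrier at B3LYP-D3(BJ)/def2-SVP in eight of ten or more of these steps. Tried on this step: 2.8 kcal/mol expected, 2.0 kcal/mol found at B3LYP-D3(BJ)/def2-SVP: off by 0.8 kcal/mol, inside the allowance.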